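In `c1ccc([C:7]#[N+:9][S-:1])cc1.CC(C)O[CH:3]=[CH2:6]>>CC(C)O[C@@H:3]1[C:7](c2ccccc2)=[N:9][S:1][CH2:6]1`, the bonds to be made are C7-C3 and S1-C6. Nothing drawn is broken outright: C3-C6 drops to a single bond, and C7-N9, drawn triple on the left, stands double on the right. The plus on N9 and the minus on S1 in the reactant are absent from the product. C3 carries the isopropoxy group, C7 the phenyl ring, and the product holds a five-membered ring of C3, C7, N9, S1 and C6.

The step drawn here, read from left to right, is a 1,3-dipolar cycloaddition of a nitrile sulfide to an alkene.

What has to be known before any barrier is trusted? To begin with, the level at which the structures were found. The saddle point and the minima on both sides were optimised at B3LYP-D3(BJ)/def2-SVP. Every other level here is a single point on those structures. What does each other level do to the barrier, and what value does each one give it?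

For what follows, here the level is B3LYP-D3(BJ)/def2-SVP in the gas phase, energies are told in electronic energy and a barrier is measured from the separated molecules, save where something else is named. What does a change of basis set alone do? The calculation finds that, in electronic energy in the gas phase, the change from B3LYP-D3(BJ)/def2-SVP to B3LYP-D3(BJ)/6-31G(d)//B3LYP-D3(BJ)/def2-SVP moves the barrier, counted from the separated molecules, by 0.4 kcal/mol: the two values count as about the same. What of M06-2X/6-311+G(d,p), with another functional and another basis set? Here, in electronic energy in the gas phase, the change from B3LYP-D3(BJ)/def2-SVP to M06-2X/6-311+G(d,p)//B3LYP-D3(BJ)/def2-SVP raises the barrier, counted from the separated molecules, by 5.8 kcal/mol. And PBE0-D3(BJ)/def2-TZVP? As computed, in electronic energy in the gas phase, the change from B3LYP-D3(BJ)/def2-SVP to PBE0-D3(BJ)/def2-TZVP//B3LYP-D3(BJ)/def2-SVP raises the barrier, counted from the separated molecules, by 2.5 kcal/mol. The last two levels share a functional and differ in basis set. For the first of them, in electronic energy in the gas phase, the change from B3LYP-D3(BJ)/def2-SVP to ωB97X-D/6-311+G(d,p)//B3LYP-D3(BJ)/def2-SVP raises the barrier, counted from the separated molecules, by 6.5 kcal/mol. For the second, in electronic energy in the gas phase, the change from B3LYP-D3(BJ)/def2-SVP to ωB97X-D/def2-TZVP//B3LYP-D3(BJ)/def2-SVP raises the barrier, counted from the separated molecules, by 7.8 kcal/mol.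

What are the barriers themselves? In the calculation, with the saddle point and the minima on both sides kept as optimised at B3LYP-D3(BJ)/def2-SVP, the barrier in electronic energy above the separated molecules in the gas phase comes to 6.6 kcal/mol at B3LYP-D3(BJ)/def2-SVP, 7.0 kcal/mol at B3LYP-D3(BJ)/6-31G(d), 12.4 kcal/mol at M06-2X/6-311+G(d,p), 9.1 kcal/mol at PBE0-D3(BJ)/def2-TZVP, 13.1 kcal/mol at ωB97X-D/6-311+G(d,p) and 14.4 kcal/mol at ωB97X-D/def2-TZVP.

Now the reaction energies, in the same order of levels. The step has a reaction energy that comes to -40.2 kcal/mol in electronic energy between the separate, relaxed molecules of the two sides at B3LYP-D3(BJ)/def2-SVP in the gas phase. Next comes a reaction energy that comes to -41.4 kcal/mol in electronic energy between the separate, relaxed molecules of the two sides at B3LYP-D3(BJ)/6-31G(d)//B3LYP-D3(BJ)/def2-SVP in the gas phase. Then stands a reaction energy that comes to -43.1 kcal/mol in electronic energy between the separate, relaxed molecules of the two sides at M06-2X/6-311+G(d,p)//B3LYP-D3(BJ)/def2-SVP in the gas phase. The calculation continues with a reaction energy that comes to -46.5 kcal/mol in electronic energy between the separate, relaxed molecules of the two sides at PBE0-D3(BJ)/def2-TZVP//B3LYP-D3(BJ)/def2-SVP in the gas phase. After that comes a reaction energy that comes to -44.6 kcal/mol in electronic energy between the separate, relaxed molecules of the two sides at ωB97X-D/6-311+G(d,p)//B3LYP-D3(BJ)/def2-SVP in the gas phase. The list closes with a reaction energy that comes to -43.8 kcal/mol in electronic energy between the separate, relaxed molecules of the two sides at ωB97X-D/def2-TZVP//B3LYP-D3(BJ)/def2-SVP in the gas phase.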